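Let us put on the board what the forecaster could see, and what not. It had the two drawn structures, the list of bonds that change, the shape asked for, and the method and medium. It had no energy, no length and no bond order. The starting material is `CC(C)O[C:1]([O:7][CH2:6][CH:8]=[CH2:3])=[CH2:4]`, and it goes to `CC(C)O[C:1](=[O:7])[CH2:4][CH2:3][CH:8]=[CH2:6]`.

We read the drawing before anything else. C1 carries two oxygens, one of them bearing the isopropyl group, the other being O7. O7 is tied to the methylene C6, C6 to C8, and C8 is doubly bonded to the terminal C3. On the other side C1 is doubly bonded to the terminal C4. So C1, C4, C3, C8, C6 and O7 can be drawn as a closed loop once C4 and C3 are brought near. C4-C3 forms. O7-C6 breaks. C1-O7 rises to a double bond, and C6-C8 rises to a double bond. C4-C1 drops to a single bond, and C8-C3 drops to a single bond. What comes out is an isopropyl ester with a terminal alkene at the other end of the chain. The reacting atoms form a ring of six atoms at the saddle point, and the shape asked about is the boat.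

Now the reasoning from the structures alone. The forecaster reasoned that the isopropoxy group on C1 would feed electron density toward that carbon and steady positive character there as the ether bond stretches. It expected this to bring the barrier down against that of an allyl vinyl ether lacking the group. The forecaster thought that the same group would open up the geometry, with breaking a little in front of forming. The forecaster argued that the boat shape would cost extra energy over the chair, and that it would pull the geometry somewhat tighter again. From a guessed chair value plus that penalty it expected its barrier. The forming bond should be long, in the forecaster's view, and the breaking bond should be clearly stretched. The forecaster judged that both bonds would stand about midway between their two end values, and that the reorganisation around the ring would be balanced. The forecaster concluded that the transition state would be central.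

We turn to the calculation, and we begin with geometry. The ether bond starts with O7-C6 measuring 1.42 Å at the reactant end of the path. At the saddle point we find O7-C6 measuring 1.88 Å at the transition state. On this bond, the forecast of 1.95 Å for O7-C6 came out 0.07 Å too long, which counts as a hit. The partner bond is the carbon-carbon one, and the optimised structure has C4-C3 measuring 2.54 Å. The forecast of 2.25 Å for C4-C3 came out 0.29 Å too short. For scale, the same pair of atoms ends with C4-C3 measuring 1.53 Å at the product end of the path.

How far has each bond come in electronic terms? A word on the bookkeeping: the charges are IAO charges and the bond orders are of Wiberg's kind, in the IAO basis, at B3LYP-D3(BJ)/def2-SVP. For the ether bond, O7-C6 stands at 49% of its change in bond order at the transition state. For the new bond, C4-C3 stands at 24% of its change in bond order. The four bonds that only shift their order can be written next to these on the board: we have a C1-O7 bond order of 1.31 and a C6-C8 bond order of 1.33. Alongside them stand a C4-C1 bond order of 1.49 and a C8-C3 bond order of 1.61. As one figure for the pair that forms and breaks, the two forming and breaking bonds have made 37% of their change in bond order on average. Where that leaves the saddle point on the path: the blind forecast that the transition state would be central does not hold: the transition state is early.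

What remains is the height of the climb. The convention comes before the number: energies are given in electronic energy at ωB97M-V/def2-TZVP//B3LYP-D3(BJ)/def2-SVP in the gas phase, unless something else is named, and a barrier is counted from the reactant at its lowest located minimum. The boat path comes out with a barrier of 26.8 kcal/mol in electronic energy above the reactant at its lowest located minimum at ωB97M-V/def2-TZVP//B3LYP-D3(BJ)/def2-SVP in the gas phase. Against that number, the blind forecast of 29.0 kcal/mol for the barrier in electronic energy above the reactant at its lowest located minimum at ωB97M-V/def2-TZVP//B3LYP-D3(BJ)/def2-SVP in the gas phase came out 2.2 kcal/mol too high.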